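`CCOC(=O)C[C@@:6]1([Cl:7])[N:5]=[N:4]1>>CCOC(=O)C[C:6][Cl:7].[N:5]#[N:4]`

`FC(F)(F)OC[C@@:6]1([Cl:7])[N:5]=[N:4]1>>FC(F)(F)OC[C:6][Cl:7].[N:5]#[N:4]`

As drawn, from left to right, either reaction is a loss of dinitrogen from a diazirine to a carbene.

The ethoxycarbonyl member and the trifluoromethoxy member share a three-membered diazirine ring, made of one carbon and two nitrogens. In that ring, C6 is bonded to N5 and to N4, and N5 and N4 are joined by a double bond. Outside the ring, C6 carries the chlorine atom Cl7 and a methylene carbon. In both reactions, C6-N5 and C6-N4 break in the same step, and the drawing shows no new bond between atoms that were apart. N5-N4, drawn double in the ring, is drawn triple in the product.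

The one group that is changed stands on the methylene carbon. In the ethoxycarbonyl member, that carbon is bonded to the carbonyl carbon of an ester group, whose single-bonded oxygen bears an ethyl chain. In the trifluoromethoxy member, it is bonded to an oxygen that bears a trifluoromethyl group. The methylene carbon lies between the changed group and C6, which places the group two bonds from C6. Each reaction gives two products: dinitrogen, made of N5 and N4, and a carbene in which C6 is bonded to Cl7 and to the methylene carbon, with the changed group still in place.

Both kinds of energy are computed on one set of geometries, optimised at B3LYP-D3(BJ)/def2-SVP, with the harmonic frequencies from there; the zero of both barriers is the reactant at its lowest located minimum; all barriers here come from one level, B3LYP-D3(BJ)/def2-SVP, in the gas phase; gaps of 1.0 kcal/mol or less are left uncalled; to get the zero-point-corrected energy, the harmonic vibrations' zero-point energy is added to the electronic energy. The ethoxycarbonyl member comes to a barrier of 34.4 kcal/mol in electronic energy, the trifluoromethoxy member to one of 31.8 kcal/mol, a gap of 2.6 kcal/mol with the trifluoromethoxy member as the lower. The ethoxycarbonyl member's barrier stands at 32.1 kcal/mol and the trifluoromethoxy member's at 29.5 kcal/mol in the zero-point-corrected energy; between the two lies a gap of 2.6 kcal/mol, the trifluoromethoxy member being the lower. Going from electronic energy to the zero-point-corrected energy, the barrier of the ethoxycarbonyl member moves by -2.3 kcal/mol, that of the trifluoromethoxy member by -2.3 kcal/mol: taken as the trifluoromethoxy member's barrier less the ethoxycarbonyl member's, the gap is -2.6 kcal/mol before the change and after, the same to the tenth. With 102 pairs of 78 reactions of this class counted, 2.3 kcal/mol is the median size of a barrier's move and 0.1 kcal/mol that of a gap's; eight of ten gaps move by 0.2 kcal/mol or less; 60 of the pairs have a gap that is called in electronic energy: in the zero-point-corrected energy the order is kept in 58 of these, turned round in none and too close to call in 2; this pair is among those counted. If a further pair of this class is in question, take the gap in electronic energy as the estimate of the gap in the zero-point-corrected energy, usually to within 0.2 kcal/mol; the barriers themselves move at least twice as far: 2.3 kcal/mol in the median against 0.1 kcal/mol; these numbers leave aside how near the harmonic treatment comes to the truth. Worked on this pair: a move of 0.0 kcal/mol, within the allowance of 0.2 kcal/mol; the trifluoromethoxy member has the lower barrier in electronic energy and in the zero-point-corrected energy alike: the order holds.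

How often such an estimate holds was counted on some computed cases of the class; for further cases it may hold less often.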